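The forecaster saw two drawn structures, the list of bonds that change, and the level and medium of the calculation that was to be judged. It saw no energy, no length and no bond order.

What do the drawings show? The reactant `[H]/[O+]=[CH:4]\[N:7](C=C)[O-:8]` has a formally negative oxygen, O8, on the nitrogen N7, which also bears a vinyl group. N7 is bonded to C4, and C4 is drawn with a double bond to a protonated, formally positive oxygen. In the product `C=C[N:7]1[O:8][CH:4]1O` O8 is bonded to C4, so N7, O8 and C4 make a three-membered ring, and the protonated oxygen has become a hydroxyl group on C4. The one new bond is C4-O8.

How high should the climb be? The forecaster reasoned that O8 would be a strong nucleophile with its charge resting on one atom. It thought that C4 would be strongly electrophilic because of the protonated oxygen next to it. Two oppositely charged atoms already close within one molecule should, in the forecaster's view, join over a low barrier. The forecaster expected the small ring and the lost conjugation to add something to that barrier.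

Where should the transition state lie? The forecaster assumed that a charge-separated reactant would be high in energy in the gas phase, so that collapse to the neutral ring should release much energy. From this it expected an early transition state, with the new bond still long.

Now to the computed geometry. The atoms that join, C4 and O8, form a ring of three atoms with N7 at the saddle point, which has a single imaginary frequency of 704i cm-1. The optimised structure there has C4-O8 at 1.96 Å at the transition state, against C4-O8 at 1.39 Å at the product end of the path. On that distance, the blind forecast of 2.00 Å for C4-O8 at the transition state was 0.04 Å too long, which counts as a hit.

How far has the bonding come at that point? A convention is needed here: bond orders are Wiberg bond orders in the IAO basis and charges are IAO charges, at B3LYP-D3(BJ)/def2-SVP. The saddle point shows a C4-O8 bond order of 0.38 at the transition state and a C4-N7 bond order of 1.24. Counted as progress, C4-O8 has made 23% of its change in bond order, and along the path the bonds change in one stage. The blind forecast that the transition state would be early holds: this is an early transition state.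

What about the charges on the two atoms that join? The calculation finds O8 with a charge of -0.56 e at the reactant end of the path and C4 with a charge of 0.16 e. At the saddle point it has O8 with a charge of -0.55 e at the transition state and C4 with a charge of 0.35 e.

The energies remain, and they too need a convention: unless something else is named, an energy here is an electronic energy at M06-2X/def2-TZVP on geometries from B3LYP-D3(BJ)/def2-SVP in the gas phase, and a barrier is counted from the minimum at the reactant end of the path. Between reactant and ring product lies a 7.5 kcal/mol reaction energy in electronic energy between the minima at the two ends of the path at M06-2X/def2-TZVP//B3LYP-D3(BJ)/def2-SVP in the gas phase. At this level the ring closure is uphill, so the forecaster's guess that it would release much energy does not hold. For the climb itself, keeping the structures of the saddle point and of the minima on both sides as B3LYP-D3(BJ)/def2-SVP gave them, the barrier in electronic energy above the minimum at the reactant end of the path in the gas phase is 48.7 kcal/mol at B3LYP-D3(BJ)/def2-SVP, 46.2 kcal/mol at ωB97M-V/def2-TZVP and 48.6 kcal/mol at M06-2X/def2-TZVP. As to the height, the blind forecast of 11.0 kcal/mol for the barrier in electronic energy above the minimum at the reactant end of the path at M06-2X/def2-TZVP//B3LYP-D3(BJ)/def2-SVP in the gas phase was 37.6 kcal/mol too low.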